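What can be read off the drawing before any energy is asked for? In `COC(OC)[C@@H:4]([CH2:3][CH:8]=[CH2:7])[CH:5]=[CH2:1]` the carbon C4 carries three things: the dimethoxymethyl group, a vinyl group made of C5 and C1, and an allyl group made of C3, C8 and C7. In `COC(OC)/[CH:4]=[CH:5]/[CH2:1][CH2:7][CH:8]=[CH2:3]` the chain is unbranched. C3-C4 breaks and C7-C1 forms. C4-C5 rises to a double bond, and so does C8-C3. C5-C1 drops to a single bond, and so does C7-C8. The six reacting atoms close a ring of six at the transition state, in the chair shape.

What would one say about the energies from these drawings alone? The forecaster reasoned that the step should release energy, since one terminal alkene would become an internal trans alkene with an added alkyl substituent. It also expected relief at the branched carbon C4. For the climb, the forecaster started from what it assumed for the unsubstituted parent rearrangement in a chair. It reasoned that branching at C4 should weaken the breaking bond, and, mistakenly, that the acetal group there would act as a donor; that group is joined through a saturated carbon and is mildly electron-withdrawing by induction. The forecaster concluded that the barrier should lie somewhat under that of the parent.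

Before a number means anything, its convention has to be fixed: barriers are counted from the reactant at its lowest located minimum; unless something else is named they are given in electronic energy, in the gas phase, at ωB97M-V/def2-TZVP//B3LYP-D3(BJ)/def2-SVP. On that footing the saddle point stands as a 37.9 kcal/mol barrier in electronic energy above the reactant at its lowest located minimum at ωB97M-V/def2-TZVP//B3LYP-D3(BJ)/def2-SVP in the gas phase. On the climb, the blind forecast of 30.0 kcal/mol for the barrier in electronic energy above the reactant at its lowest located minimum at ωB97M-V/def2-TZVP//B3LYP-D3(BJ)/def2-SVP in the gas phase came out 7.9 kcal/mol too low. The balance between the two sides comes out as a reaction energy of 1.0 kcal/mol in electronic energy between the separate, relaxed molecules of the two sides at ωB97M-V/def2-TZVP//B3LYP-D3(BJ)/def2-SVP in the gas phase. The blind forecast of -6.0 kcal/mol for the reaction energy in electronic energy between the separate, relaxed molecules of the two sides at ωB97M-V/def2-TZVP//B3LYP-D3(BJ)/def2-SVP in the gas phase came out 7.0 kcal/mol too low.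

Which other numbers can the same saddle point carry? Zero-point energy is the vibrational energy that a molecule keeps even in its lowest vibrational state. With it included, going from electronic energy to electronic energy with zero-point energy at B3LYP-D3(BJ)/def2-SVP in the gas phase moves the barrier, counted from the reactant at its lowest located minimum, by 0.6 kcal/mol, which counts as about the same. Next comes the thermal step: going from electronic energy to enthalpy at B3LYP-D3(BJ)/def2-SVP in the gas phase lowers the barrier, counted from the reactant at its lowest located minimum, by 1.4 kcal/mol. The optimised structures and their frequencies then yield a 38.8 kcal/mol barrier in free energy (harmonic, 1 atm) above the reactant at its lowest located minimum at ωB97M-V/def2-TZVP//B3LYP-D3(BJ)/def2-SVP in the gas phase. How are the soft vibrations handled? Treated the other way, they leave a 38.3 kcal/mol barrier in free energy (low modes after Grimme, 1 atm) above the reactant at its lowest located minimum at ωB97M-V/def2-TZVP//B3LYP-D3(BJ)/def2-SVP in the gas phase. What does the standard state do? At the other standard state the harmonic treatment gives a 38.8 kcal/mol barrier in free energy (harmonic, 1 M) above the reactant at its lowest located minimum at ωB97M-V/def2-TZVP//B3LYP-D3(BJ)/def2-SVP in the gas phase.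

From where is the count taken? Following the path back from the saddle point, the calculation finds a 37.9 kcal/mol barrier in electronic energy above the minimum at the reactant end of the path at ωB97M-V/def2-TZVP//B3LYP-D3(BJ)/def2-SVP in the gas phase.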